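`COC(=O)c1ccc([C@H:8]2[CH:7]=[CH:2][CH2:3][O:1][S@@:4]2=O)cc1`

Start with the bonds that have to be made and broken, and read their atom labels, C8, C7, C2, C3, O1 and S4, off this reaction: `COC(=O)c1ccc([C@H:8]2[CH:7]=[CH:2][CH2:3][O:1][S@@:4]2=O)cc1>>COC(=O)c1ccc(/[CH:8]=[CH:7]\[CH:2]=[CH2:3])cc1.O=[S:4]=[O:1]`. The step drawn here, read from left to right, is a retro-hetero-Diels-Alder loss of sulfur dioxide from a sultine to a diene.

What do you have on the left? One molecule, built on a six-membered ring of S4, O1, C3, C2, C7 and C8. Walk round it with me. S4 is a sulfur that carries one oxygen outside the ring, besides its ring bonds to O1 and C8. O1 links S4 to C3, a methylene carbon. C3 is joined to C2, and C2 and C7 share the one double bond of the ring, each bearing one hydrogen. C7 is joined to C8, and C8 closes the ring back to S4. What sits at C8? One hydrogen and a benzene ring, and that benzene ring carries a methyl ester group para to C8. C8 and S4 are both drawn as stereocentres.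

Which bonds go? C8-S4 breaks and C3-O1 breaks. Which bonds change their order? C8-C7 rises to a double bond, C2-C3 rises to a double bond, and O1-S4 rises to a double bond, while C7-C2 drops to a single bond.

What is new on the right? Two molecules: sulfur dioxide, with S4 bearing its two oxygens, and an open-chain diene, whose C8-C7 double bond is drawn cis and whose C3 is now a methylene end.

At the saddle point the reacting atoms form a ring of six atoms, endo in shape.

Geometries from B3LYP-D3(BJ)/def2-SVP; on them electronic energies in the gas phase, barriers from the reactant at its lowest located minimum. This step's barrier is 28.3 kcal/mol at M06-2X/def2-TZVP and 28.5 kcal/mol at ωB97M-V/def2-TZVP: it moves by +0.2 kcal/mol. Its class, 82 steps computed alike, has a median of -0.1 kcal/mol for that change, with eight of ten from -0.9 kcal/mol to +0.4 kcal/mol: this step lies inside that span. A small median move, -0.1 kcal/mol: what counts on a next step of this class computed alike is the allowance, 0.8 kcal/mol around the barrier at M06-2X/def2-TZVP with the median added: it held in eight of ten or more of these steps. This step's own sum, 28.2 kcal/mol, misses its barrier at ωB97M-V/def2-TZVP by 0.3 kcal/mol: within the allowance; without the median added the miss is 0.2 kcal/mol; this step is one of the 82 steps counted.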